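`C[S@:8](=O)[O:2][CH2:3][C:4](Cc1ccccc1)=[CH2:9]`

Make C9-S8, break C3-O2: those are the two drawn bond changes in `C[S@:8](=O)[O:2][CH2:3][C:4](Cc1ccccc1)=[CH2:9]>>C[S:8](=O)([CH2:9][C:4](Cc1ccccc1)=[CH2:3])=[O:2]`. The step drawn here, read from left to right, is a [2,3] rearrangement of an allyl sulfinate to an allyl sulfone. In the reactant, S8 is drawn with a defined configuration and carries a methyl group, a double-bonded oxygen and the single-bonded O2. O2 links S8 to C3, a methylene carbon attached to C4. C4 is the inner alkene carbon: it bears a benzyl group and is double-bonded to C9, the terminal methylene carbon. C9 has two hydrogens and no other substituent. At the saddle point the reacting atoms S8, O2, C3, C4 and C9 form a ring of five atoms. In the product, S8 bears the methyl group, two double-bonded oxygens and a new bond to C9, which is now a methylene carbon linking sulfur to C4. C3 has lost its oxygen and is the new terminal methylene carbon. C4-C3 rises to a double bond, C9-C4 drops to a single bond, and O2-S8 rises to a double bond. Gas phase, electronic energies, barriers from the reactant at its lowest located minimum; the geometries come from B3LYP-D3(BJ)/def2-SVP. From B3LYP/def2-SVP to B3LYP-D3(BJ)/def2-SVP this step's barrier goes from 38.3 kcal/mol to 36.3 kcal/mol: by -2.0 kcal/mol. The moves of 98 steps computed alike in its class have the median -1.2 kcal/mol; eight of ten of those steps lie between -2.2 kcal/mol and +0.3 kcal/mol: this step lies inside that span. The allowance is larger than the size of the class's median move, -1.2 kcal/mol, and carries more weight; on a next step computed alike the B3LYP/def2-SVP barrier and the class's median together estimate the barrier that B3LYP-D3(BJ)/def2-SVP would give, allowance 1.5 kcal/mol: no fewer than eight of ten counted steps lay within the allowance. Left as they are, this step's two barriers are 2.0 kcal/mol apart; counting the median in, the sum is 37.1 kcal/mol, the distance 0.8 kcal/mol: within the allowance. The 98 steps counted include this step.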